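We put the step on the board: `COc1cc(Cc2nc3c(N)ncnc3n2CCC[C:3]#[CH:2])cc(OC)c1OC.C1CCC([N:4]=[N+:8]=[N-:9])CC1>>COc1cc(Cc2nc3c(N)ncnc3n2CCC[c:3]2[cH:2][n:9][n:8][n:4]2C2CCCCC2)cc(OC)c1OC`. C3 carries a chain of three methylene groups that runs to a ring nitrogen of a fused bicyclic ring system, and that ring system also bears an amino group and a benzyl group with three methoxy groups on its benzene ring. C2 carries only its hydrogen. In the other molecule, N4 carries the cyclohexyl ring, N8 is the central nitrogen with the formal positive charge, and N9 is the terminal nitrogen with the formal negative charge and no substituent.

The reaction is a cycloaddition of an azide to a terminal alkyne that gives the 1,5-triazole. C2-N9 forms, and C3-N4 forms. The product holds a new five-membered ring, and the chain and the cyclohexyl ring stand on neighbouring ring atoms. C3-N4 joins the two atoms that bear the large substituents, while C2-N9 joins the hydrogen-bearing carbon to the bare terminal nitrogen.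

That leaves us several questions for the transition state. Which of the new bonds is the tighter one there? How much bonding do the alkyne and the azide keep between their own atoms? Which molecule gives up electrons to which? And how large is the barrier, and where does the step finish? Both geometries and energies were produced by a neural network potential, OrbMol v2. The potential was built to copy ωB97M-V/def2-TZVPD. Geometries and energies both carry a correction from a small network taught on similar steps at the potential's target DFT level.

Let us take the lengths. C2-N9 at the saddle, 2.11 Å, is shorter than C3-N4, 2.16 Å.

Now we want the bonding at the same picture. Wiberg bond orders and charges are those of GFN2-xTB. The forming bonds show C2-N9 with a bond order of 0.30 in the transition state and C3-N4 with a bond order of 0.24.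

What of the bonds within each molecule? The alkyne and the azide have C2-C3 with a bond order of 2.57, N4-N8 with a bond order of 1.48 and N8-N9 with a bond order of 2.04.

Which way does charge go between the two molecules? The substrate has given up electron density at the transition state, and the cyclohexyl azide has taken up electron density at the transition state.

We turn to the finished ring, which has C2-N9 of length 1.36 Å at the product end of the path and C3-N4 measuring 1.35 Å at the product end.

That brings us to the energies.

For what comes now, gas-phase electronic energy is meant, counted from the complex of the two partners.

How high is the climb for this pair? The calculation returns a barrier of 26.6 kcal/mol. A single conformer and arrangement of the partners was followed, and a lower one may exist.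

And the step closes with a -67.0 kcal/mol reaction energy between the minima at either end.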